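Here is the reaction on the board: `C[C:3](Cl)=[C:1]=O.CC[C:4](C)=[C:7]=O>>CC[C@:4]1(C)[C:1](=O)[C@@:3](C)(Cl)[C:7]1=O`. Which bonds have to be made, and which broken? C3-C7 forms and C1-C4 forms, and you can read both straight off the labels. Does anything break outright? No: C3-C1 drops to a single bond and C4-C7 drops to a single bond, and each of those atoms stays linked to its old partner.

Now look at the two partners. Both are ketenes, a chain of two carbons and an oxygen joined by double bonds. In the left-hand partner C1 is the central carbon, bonded to the oxygen and to C3, and C3 carries a methyl group and the chlorine. In the right-hand partner C7 is the central carbon, bonded to its oxygen and to C4, and C4 carries a methyl group and an ethyl group.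

What does each new bond join? C3-C7 links the outer carbon of the chlorinated partner to the central carbon of the other, and C1-C4 links the central carbon of the chlorinated partner to the outer carbon of the other. So each central carbon meets an outer carbon of the opposite partner. Walk round the new connections and you pass C4, C1, C3, C7 and arrive back at C4. The product is a four-membered carbon ring. C1 and C7 are both still carbonyl carbons, and each is bonded to both C3 and C4. C3 holds its methyl group and the chlorine, and C4 holds its methyl and ethyl groups. No atom leaves and no hydrogen moves: every atom of both partners stands in the product.

All of these changes belong to the same step. How high is the barrier for it?

Energies are electronic, at B3LYP-D3(BJ)/def2-SVP; the barrier is counted from the complex of the two partners; each number in a solvent rests on single points at the gas-phase geometries and is set against the gas phase; 0.5 kcal/mol or less counts as about the same. For the step as drawn, the calculation gives a barrier of 22.6 kcal/mol in the gas phase. Acetonitrile lowers the barrier by 3.8 kcal/mol in the conductor-like model and lowers it by 3.9 kcal/mol in SMD. Toluene lowers the barrier by 1.9 kcal/mol in the conductor-like model and lowers it by 1.8 kcal/mol in SMD. Acetonitrile leaves the barrier 1.9 kcal/mol below where toluene leaves it, both in the conductor-like model. The charges are IAO charges. The labelled atoms are the carbons C1, C3, C4 and C7 as drawn, and at them C3-C7 forms, C1-C4 forms, C3-C1 drops to a single bond and C4-C7 drops to a single bond. At the transition state the labelled atoms bear 0.16 e less charge, signs aside, than at the reactant end of the path. Take 100 steps computed alike whose labelled atoms bear over 0.10 e less charge, signs aside, at the transition state: acetonitrile in the conductor-like model lowers the barrier in 31 of them, leaves it about the same in 36 and raises it in 33; this step is among the 31 with the lower barrier; in SMD acetonitrile lowers this step's barrier.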